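`CO[C:9]1=[CH:4][CH:7]=[CH:6]C1.O=C[CH:8]=[CH2:2]`

On C9 of the five-membered ring sits the one group that differs: a methoxy group in `CO[C:9]1=[CH:4][CH:7]=[CH:6]C1`, a methyl group in `C[C:9]1=[CH:4][CH:7]=[CH:6]C1`. The partner in both members is `[CH2:2]=[CH:8]C=O`, whose C8 carries the aldehyde group and whose C2 is the methylene end. C9 is itself a reacting atom: C9-C8 forms, and C6-C2 forms at the other end of the diene. The varied group stands on an atom that gains a bond. In the same step C4-C7 rises to a double bond, while C9-C4, C7-C6 and C8-C2 each drop to a single bond. In both members the reacting atoms form a ring of six atoms at the transition state, which is endo, with the aldehyde's carbonyl group s-cis to the C8-C2 double bond.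

What would a chemist expect from such a swap? The forecaster reasoned that the methoxy group would donate into the diene much more strongly than the methyl group. It should push up the occupied orbital of the diene further, and that should bring the barrier down. The methyl group was thought to add only a small electronic boost. The forecaster concluded that the methoxy member would have the lower barrier, with a clear gap between the two members.

Unless something else is named, an energy here is an electronic energy at ωB97M-V/def2-TZVP on geometries from B3LYP-D3(BJ)/def2-SVP in the gas phase, and a barrier is counted from the separated molecules. The blind forecast that the methoxy member would have the lower barrier holds: the barrier in electronic energy above the separated molecules at ωB97M-V/def2-TZVP//B3LYP-D3(BJ)/def2-SVP in the gas phase for the methyl member, 11.5 kcal/mol, is higher than that for the methoxy member, 9.9 kcal/mol. On the size of the gap, the blind forecast of 3.0 kcal/mol for the gap by which the methoxy member would lie below the other, both barriers taken in electronic energy above the separated molecules at ωB97M-V/def2-TZVP//B3LYP-D3(BJ)/def2-SVP in the gas phase, came out 1.4 kcal/mol too large, which counts as a hit.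

What does the swap do to the barrier itself? Read from one member to the other, the barrier in electronic energy above the separated molecules at ωB97M-V/def2-TZVP//B3LYP-D3(BJ)/def2-SVP in the gas phase of the methoxy member lies 1.6 kcal/mol below that of the methyl member.

How do the two transition states compare, bond by bond? The bond orders are of Wiberg's kind, in the IAO basis and the charges are IAO charges, at B3LYP-D3(BJ)/def2-SVP. The bond to look at next is the one that ties C9, the carbon with the varied group, to C8. For this bond, the share of its change in bond order that C9-C8 has made at the transition state of the methoxy member, 13%, is smaller than that at the transition state of the methyl member, 19%. At the transition state of the methoxy member, C6-C2 is further along than C9-C8, and at the transition state of the methyl member, C9-C8 is less advanced than C6-C2.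

What of the other new bond, at the end of the diene away from the group? The two members are about the same in the share of its change in bond order that C6-C2 has made, the charge on C6 and the charge on C2, all at the transition state.

The charges on the two atoms of C9-C8 remain. On C9, the charge on C9 at the transition state of the methyl member, 0.05 e, is more negative than that at the transition state of the methoxy member, 0.24 e. On its partner C8, the charge on C8 at the transition state of the methyl member, -0.23 e, is more positive than that at the transition state of the methoxy member, -0.26 e.

Where on the path do the transition states stand, and where does the step end? The transition state is early in both members. The products are `CO[C@@]12C=C[C@@H](C[C@H]1C=O)C2` for the methoxy member and `C[C@@]12C=C[C@@H](C[C@H]1C=O)C2` for the methyl member. For these products, the reaction energy in electronic energy between the separate, relaxed molecules of the two sides at ωB97M-V/def2-TZVP//B3LYP-D3(BJ)/def2-SVP in the gas phase for the methoxy member, -26.5 kcal/mol, is higher than that for the methyl member, -28.2 kcal/mol. Finally, the barrier in electronic energy above the separated molecules at B3LYP-D3(BJ)/def2-SVP in the gas phase for the methoxy member, 3.2 kcal/mol, is lower than that for the methyl member, 5.2 kcal/mol.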